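`C[C:9](=[S:5])[O:2][c:3]1ccccc1-c1cccc(Cl)c1>>C[C:9]([S:5][c:3]1ccccc1-c1cccc(Cl)c1)=[O:2]`

`C[C:9](=[S:5])[O:2][c:3]1ccccc1Oc1ccccc1>>C[C:9]([S:5][c:3]1ccccc1Oc1ccccc1)=[O:2]`

The two reactions shown share their class: either one, taken from left to right as drawn, is a 1,3 shift of an aryl group from oxygen to sulfur in O-aryl thiono compounds.

Both reactions share their reacting atoms: the ring carbon C3, the oxygen O2, the sulfur S5 and the carbon C9. On the left-hand side of each reaction stands one molecule, in which O2 links C3 of a benzene ring to C9, and S5 is doubly bonded to C9. On the right-hand side stands one molecule, an isomer of the first, in which S5 links C3 to C9, and O2 is doubly bonded to C9. C3-S5 forms, a bond that the left-hand side lacks, and C3-O2 breaks. C9-S5 drops to a single bond, and O2-C9 rises to a double bond.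

The one group that is changed is the substituent on the ring carbon next to C3. In the 3-chlorophenyl member it is a second benzene ring, joined directly to that ring carbon by a carbon-carbon bond and carrying a chlorine atom at the meta position to that bond. In the phenoxy member it is an unsubstituted phenyl ring, joined to that ring carbon through a further oxygen atom. In both members the group stands next to an atom whose bonds change. On the left-hand side the ring carbon that bears it is bonded to C3 carrying O2, and on the right-hand side to C3 carrying S5.

Lower means more negative or less positive, and a lower member is named only where the two differ by more than 1.0 kcal/mol; the four reaction energies are electronic energies, computed at B3LYP-D3(BJ)/def2-SVP; in the solvent model no structure is relaxed again: reactants and products stand as optimised in the gas phase; for both members the reaction energy is taken between the reactant and the product, each at its lowest located minimum, right-hand side less left-hand side. Taken in the gas phase, the reaction energy is -9.3 kcal/mol in the 3-chlorophenyl member's case and -11.9 kcal/mol in the phenoxy member's: the phenoxy member is lower in reaction energy by 2.6 kcal/mol. In a conductor-like polarizable continuum model of toluene the reaction energy of the 3-chlorophenyl member is -9.6 kcal/mol and that of the phenoxy member -12.2 kcal/mol: the phenoxy member is lower in reaction energy by 2.6 kcal/mol. The difference, the phenoxy member's reaction energy less the 3-chlorophenyl member's, is what a formal exchange would cost or give: the phenoxy member's reaction forwards together with the 3-chlorophenyl member's backwards. The step from the gas phase to the conductor-like model of toluene changes the reaction energy of the 3-chlorophenyl member by -0.3 kcal/mol and that of the phenoxy member by -0.3 kcal/mol: the difference stays at -2.6 kcal/mol, the same to the tenth. From 145 reactions of this class 160 pairs were formed and counted: this change of medium shifts a reaction energy by 0.3 kcal/mol and the difference within a pair by 0.1 kcal/mol, median sizes; in eight pairs out of ten the difference changes by at most 0.3 kcal/mol; 60 pairs can be ranked in the gas phase, and in the conductor-like model of toluene the ranking is unchanged in 53, reversed in none and lost, as too close, in 7; this pair is one of the pairs counted for the class. For a pair of the class that was not counted, the difference in the conductor-like model of toluene can be put equal to the one in the gas phase, a rule that is off by 0.3 kcal/mol or less eight times out of ten; in 53 of the 60 ranked pairs the lower member stays the same; single reaction energies are shifted at least twice as much, 0.3 kcal/mol against 0.1 kcal/mol in the median; what is measured is the change of medium, not the error of the continuum model. In this pair the difference is the same to the tenth at both settings, within the rule's 0.3 kcal/mol; the ranking is the same both times: the phenoxy member lies lower in the gas phase and in the conductor-like model of toluene.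

How often such an estimate holds was counted on some computed cases of the class; for further cases it may hold less often.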